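The question is what happens to the ring opening of `C[C:9]1=[CH:6][C@@H:3](F)[O:5]1` when the fluoro group on C3 is exchanged for the oxazol-2-yl group of `CC1=C[C@H](c2ncco2)O1`.

O5-C3 breaks, O5-C9 rises to a double bond, C6-C3 rises to a double bond, and C9-C6 drops to a single bond. These four changes run around one ring, and they are the same in both members: `C[C:9]1=[CH:6][C@@H:3](F)[O:5]1>>C[C:9](/[CH:6]=[CH:3]\F)=[O:5]` for the fluoro member and `C[C:9]1=[CH:6][C@H:3](c2ncco2)[O:5]1>>C[C:9](/[CH:6]=[CH:3]\c1ncco1)=[O:5]` for the oxazol-2-yl member. C9 keeps its methyl group and ends as a carbonyl carbon.

The change sits directly on a reacting atom. C3 is the atom that loses O5, and the varied group stays attached to C3 from start to end. The methyl group on C9 and the hydrogen on C6 are common to both members.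

Three questions are open. How high is the barrier in each member? How long is the breaking O5-C3 bond at each transition state? Where does each step end?

Unless something else is named, an energy here is an electronic energy at ωB97M-V/def2-TZVP on geometries from B3LYP-D3(BJ)/def2-SVP in the gas phase, and a barrier is counted from the reactant at its lowest located minimum. On the barrier, from the fluoro member to the oxazol-2-yl member the barrier in electronic energy above the reactant at its lowest located minimum at ωB97M-V/def2-TZVP//B3LYP-D3(BJ)/def2-SVP in the gas phase goes down by 2.8 kcal/mol, from 34.0 kcal/mol to 31.2 kcal/mol.

Now the two transition states, side by side. The group stands on C3. The bond to ask about next is O5-C3, the one bond of the four that breaks outright. In the calculation, O5-C3 at the transition state of the fluoro member, 2.05 Å, and that bond at the transition state of the oxazol-2-yl member, 2.03 Å, are about the same.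

How far along the path does each saddle point stand? Bond orders are Wiberg bond orders in the IAO basis, at B3LYP-D3(BJ)/def2-SVP. For the position on the path, the transition state is central in both members.

Each step ends at its open-chain product, with the ring gone. At that end of the path, the reaction energy in electronic energy between the separate, relaxed molecules of the two sides at ωB97M-V/def2-TZVP//B3LYP-D3(BJ)/def2-SVP in the gas phase for the oxazol-2-yl member, -21.9 kcal/mol, is lower than that for the fluoro member, -19.4 kcal/mol.

For a second pair of barriers, the barrier in electronic energy above the reactant at its lowest located minimum at B3LYP-D3(BJ)/def2-SVP in the gas phase for the oxazol-2-yl member, 25.6 kcal/mol, is lower than that for the fluoro member, 30.7 kcal/mol.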